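What can anyone know of this step before a calculation? The forecaster saw the structures, the bonds that change, the level, the medium and what was asked, and it saw no number of the calculation.

The step as drawn is `c1cncc([C:8]([CH:5]=[C:6]=[O:10])=[O:9])c1.C[CH:2]=[O:1]>>C[C@H:2]1[O:9][C:8](c2cccnc2)=[CH:5][C:6](=[O:10])[O:1]1`. The step drawn here, read from left to right, is a [4+2] cycloaddition of an alpha-oxoketene with a carbonyl compound to a 1,3-dioxin-4-one. Partner A is `[O:10]=[C:6]=[CH:5][C:8](=[O:9])c1cccnc1`, which bears C5, C6, C8, O9 and O10, and partner B is `C[CH:2]=[O:1]`, which bears O1 and C2.

What can be read off the drawing? Two bonds form, O9-C2 and C6-O1. C8-C5 rises to a double bond, while O9-C8, C5-C6 and C2-O1 each drop to a single bond. The product carries a six-membered ring that holds two oxygens.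

Which of the two new bonds should lead, and how long should each be at the saddle point? The forecaster reasoned that the ketene carbon C6 was strongly electrophilic and open to a lone pair on O1. The forecaster expected that attack to be the leading interaction, with C6-O1 short at the transition state. It reasoned that O9 was a weakly nucleophilic carbonyl oxygen and, mistakenly, that C2 would become electrophilic only as the first bond transferred charge onto it, when in fact this aldehyde carbon is already electrophilic. The forecaster concluded that O9-C2 would still be long at that point. The forecaster reasoned that gaining a strong carbon-oxygen single bond would ease the step, and it guessed a figure for the barrier above the separated molecules. The forecaster judged that one bond far along and the other still distant would make a central transition state overall.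

How high is the climb? The terms come first: unless something else is named, an energy here is an electronic energy with zero-point energy at ωB97X-D/def2-TZVP on geometries from B3LYP-D3(BJ)/def2-SVP in the gas phase, and a barrier is counted from the separated molecules. On that footing the calculation gives a barrier of 6.0 kcal/mol in electronic energy with zero-point energy above the separated molecules at ωB97X-D/def2-TZVP//B3LYP-D3(BJ)/def2-SVP in the gas phase. The blind forecast of 11.0 kcal/mol for the barrier in electronic energy with zero-point energy above the separated molecules at ωB97X-D/def2-TZVP//B3LYP-D3(BJ)/def2-SVP in the gas phase was 5.0 kcal/mol too high.

What does each partner pay at the saddle point? The electronic distortion energy of partner A at B3LYP-D3(BJ)/def2-SVP in the gas phase, 11.8 kcal/mol, is larger than that of partner B, 1.0 kcal/mol. The distorted pair meets with an electronic interaction energy of -15.6 kcal/mol between the two distorted partners at the transition state at B3LYP-D3(BJ)/def2-SVP in the gas phase. Where does the path end? Its end lies at a -24.3 kcal/mol reaction energy in electronic energy with zero-point energy between the separate, relaxed molecules of the two sides at ωB97X-D/def2-TZVP//B3LYP-D3(BJ)/def2-SVP in the gas phase.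

Is the structure at the top a true saddle point? It has a single imaginary frequency of 124i cm-1. And the two distances? The optimised structure has a C6-O1 distance of 2.09 Å at the transition state. The forecast of 1.82 Å for C6-O1 was 0.27 Å too short. The other new bond comes in with an O9-C2 distance of 2.32 Å. The forecast of 2.35 Å for O9-C2 was 0.03 Å too long, which counts as a hit.

What are the finished bonds? The product end has a C6-O1 distance of 1.38 Å at the product end of the path and an O9-C2 distance of 1.43 Å.

How far have the bonds come on the way there? That question needs a scale: the charges are IAO charges and the bond orders are of Wiberg's kind, in the IAO basis, at B3LYP-D3(BJ)/def2-SVP. The saddle point has C6-O1 with a bond order of 0.21 at the transition state and O9-C2 with a bond order of 0.10. Inside partner A the same point shows C8-C5 with a bond order of 1.17, O9-C8 with a bond order of 1.64 and C5-C6 with a bond order of 1.48. C6-O1 has covered 21% of the way to its product bond order, and O9-C2 has covered 10% of the way to its product bond order. The two forming bonds have made 15% of their change in bond order on average. The blind forecast that the transition state would be central does not hold: this is an early transition state.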